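Start with the step as drawn: `O=S(=O)(c1ccccc1)/[CH:1]=[CH:2]/[CH:7]=[CH2:3].FC(F)[CH:9]=[O:8]>>O=S(=O)(c1ccccc1)[C@@H:1]1[CH:2]=[CH:7][CH2:3][C@@H:9](C(F)F)[O:8]1`. C1 carries the phenylsulfonyl group and sits at one end of a four-carbon chain. C2 and C7 are the inner carbons, and C3 is a bare methylene end. In the aldehyde, C9 carries the difluoromethyl group and O8 is the carbonyl oxygen. On the right, C3-C9 forms, C1-O8 forms, and a six-membered ring closes, with the sulfonyl group on C1 and the difluoromethyl group on C9. C9-O8 drops to a single bond, C2-C1 drops to a single bond, C3-C7 drops to a single bond, and C7-C2 rises to a double bond. The step drawn here, read from left to right, is a hetero-Diels-Alder reaction of a diene with a heterodienophile.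

The forecaster reasoned that the sulfonyl group would pull electrons from the diene and that the difluoromethyl group would make the aldehyde a reactive partner. It reasoned that a carbonyl should still be a reluctant partner for an all-carbon diene, with a strong carbon-oxygen double bond to give up. The forecaster expected a release of energy from trading two pi bonds for two single bonds. It thought that the strong carbonyl and the lost conjugation between the sulfonyl group and the diene would trim that release.

The path in question runs through an exo transition state, and its reacting atoms form a ring of six atoms. Here the level is ωB97M-V/def2-TZVP//B3LYP-D3(BJ)/def2-SVP in the gas phase, energies are told in electronic energy and a barrier is measured from the separated molecules, save where something else is named. On the climb, the blind forecast of 24.0 kcal/mol for the barrier in electronic energy above the separated molecules at ωB97M-V/def2-TZVP//B3LYP-D3(BJ)/def2-SVP in the gas phase turned out 2.4 kcal/mol too high. The calculation arrives at a barrier that comes to 21.6 kcal/mol above the separated molecules, in electronic energy at ωB97M-V/def2-TZVP//B3LYP-D3(BJ)/def2-SVP in the gas phase.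

Zero-point energy is the vibrational energy a molecule keeps even at absolute zero. Including that term leaves a barrier that comes to 23.6 kcal/mol above the separated molecules, in electronic energy with zero-point energy at ωB97M-V/def2-TZVP//B3LYP-D3(BJ)/def2-SVP in the gas phase. Enthalpy is next, with a barrier that comes to 22.6 kcal/mol above the separated molecules, in enthalpy at ωB97M-V/def2-TZVP//B3LYP-D3(BJ)/def2-SVP in the gas phase. Free energy comes after that, as a barrier that comes to 37.5 kcal/mol above the separated molecules, in free energy (harmonic, 1 atm) at ωB97M-V/def2-TZVP//B3LYP-D3(BJ)/def2-SVP in the gas phase. Giving the low modes their own treatment brings a barrier that comes to 38.3 kcal/mol above the separated molecules, in free energy (low modes after Grimme, 1 atm) at ωB97M-V/def2-TZVP//B3LYP-D3(BJ)/def2-SVP in the gas phase. With the standard state changed, the harmonic treatment gives a barrier that comes to 35.6 kcal/mol above the separated molecules, in free energy (harmonic, 1 M) at ωB97M-V/def2-TZVP//B3LYP-D3(BJ)/def2-SVP in the gas phase. The same change on the low-mode treatment leaves a barrier that comes to 36.5 kcal/mol above the separated molecules, in free energy (low modes after Grimme, 1 M) at ωB97M-V/def2-TZVP//B3LYP-D3(BJ)/def2-SVP in the gas phase.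

Now keep the structures and swap the method. Keeping the structures of the saddle point and of the minima on both sides as B3LYP-D3(BJ)/def2-SVP gave them, the barrier in electronic energy above the separated molecules in the gas phase is 13.5 kcal/mol at B3LYP-D3(BJ)/def2-SVP, 19.3 kcal/mol at M06-2X/6-311+G(d,p), 21.4 kcal/mol at ωB97X-D/6-311+G(d,p), 18.1 kcal/mol at ωB97X-D/def2-SVP and 21.6 kcal/mol at ωB97M-V/def2-TZVP. Against the geometry's own level, from B3LYP-D3(BJ)/def2-SVP to ωB97X-D/def2-SVP//B3LYP-D3(BJ)/def2-SVP the barrier, counted from the separated molecules, rises by 4.6 kcal/mol; both barriers are in electronic energy in the gas phase. Next, from B3LYP-D3(BJ)/def2-SVP to M06-2X/6-311+G(d,p)//B3LYP-D3(BJ)/def2-SVP the barrier, counted from the separated molecules, rises by 5.8 kcal/mol; both barriers are in electronic energy in the gas phase. Likewise, from B3LYP-D3(BJ)/def2-SVP to ωB97X-D/6-311+G(d,p)//B3LYP-D3(BJ)/def2-SVP the barrier, counted from the separated molecules, rises by 7.9 kcal/mol; both barriers are in electronic energy in the gas phase.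

Last comes where the step leads. The blind forecast of -18.0 kcal/mol for the reaction energy in electronic energy between the separate, relaxed molecules of the two sides at ωB97M-V/def2-TZVP//B3LYP-D3(BJ)/def2-SVP in the gas phase turned out 18.5 kcal/mol too high. The step has a -36.5 kcal/mol reaction energy between the separate, relaxed molecules of the two sides, in electronic energy at ωB97M-V/def2-TZVP//B3LYP-D3(BJ)/def2-SVP in the gas phase. The path has a -31.8 kcal/mol reaction energy between the minima at the two ends of the path, in electronic energy at ωB97M-V/def2-TZVP//B3LYP-D3(BJ)/def2-SVP in the gas phase. The geometry's own level has a -32.2 kcal/mol reaction energy between the minima at the two ends of the path, in electronic energy at B3LYP-D3(BJ)/def2-SVP in the gas phase.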